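At the reactant end two molecules stand side by side with every bond as drawn. One is `C/[N+:4]([O-:7])=[CH:9]/c1ccc(Cl)cc1`. In it N4 carries a methyl group and a formal positive charge, O7 carries the formal negative charge, and C9 is doubly bonded to N4 and holds the chlorophenyl ring. The other is `C/[CH:3]=[CH:8]/C=O`, in which C3 bears a methyl group, C8 bears the aldehyde group, and the two carbons share a double bond.

What has to happen is read from the product, `C[N:4]1[O:7][C@H:3](C)[C@@H:8](C=O)[C@H:9]1c1ccc(Cl)cc1`. C9-C8 forms and O7-C3 forms, so a ring closes. C9-N4 drops to a single bond, and C8-C3 drops to a single bond. The product ring holds five atoms: N4, O7, C3, C8 and C9. At the transition state the reacting atoms also form a ring of five atoms, and its shape is exo, with the aldehyde partner s-trans.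

That leaves several questions. Where do the two pairs of atoms stand when the changes start? How many stages does the path have? Where on it does the transition state lie, and how high? At which point has each new bond come to the middle of its change? What does the ring look like at the product end?

Two conventions come ahead of the numbers. For the energies, energies are given in electronic energy at B3LYP-D3(BJ)/def2-SVP in the gas phase, unless something else is named, and a barrier is counted from the complex of the two partners. For the bonds, the bond orders are of Wiberg's kind, in the IAO basis.

The place to look now is the gap between C9 and C8 and the gap between O7 and C3, at the start of the stretch. In the calculation, at 1% of the stretch of the path in which the bonds change the electronic energy at B3LYP-D3(BJ)/def2-SVP in the gas phase is 6.2 kcal/mol above the complex of the two partners, with C9-C8 at 2.85 Å (bond order 0.03), O7-C3 at 2.47 Å (0.08).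

Is there a resting place on the way across? According to the computed profile, the path has a single stage.

The top of that path is the next thing to locate. On the computed path the transition state lies at 55% of the stretch of the path in which the bonds change. As a verdict on its position, judged by how far the bond changes have come, the transition state is central.

How do the two new bonds share the stretch? For the carbon-oxygen bond, O7-C3 is half changed at 53% of the stretch of the path in which the bonds change. For the carbon-carbon bond, C9-C8 is half changed at 65% of that stretch.

How high is the top? The path's own level yields a barrier in electronic energy above the complex of the two partners at B3LYP-D3(BJ)/def2-SVP in the gas phase that comes to 19.0 kcal/mol. On the same geometries, a second level has a barrier in electronic energy above the complex of the two partners at ωB97M-V/def2-TZVP//B3LYP-D3(BJ)/def2-SVP in the gas phase that comes to 20.8 kcal/mol.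

What remains is the product end, where the same two atom pairs are looked at once again, now as members of the closing ring. There, at 99% of the stretch of the path in which the bonds change the electronic energy at B3LYP-D3(BJ)/def2-SVP in the gas phase is 2.2 kcal/mol below the complex of the two partners, with C9-C8 at 1.70 Å (bond order 0.85), O7-C3 at 1.48 Å (0.89).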